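`F/[CH:7]=[CH:5]/[CH:1]=[CH2:8].O=C/[CH:2]=[CH:9]/C(F)(F)F`

Let us put the bonds on the board. C8-C9 forms and C7-C2 forms; these are the two new bonds. C8-C1 drops to a single bond, C5-C7 drops to a single bond, and C9-C2 drops to a single bond. C1-C5 rises to a double bond.

The four-carbon partner is `F/[CH:7]=[CH:5]/[CH:1]=[CH2:8]`, with fluorine on C7 and a plain methylene end at C8. The two-carbon partner is `O=C/[CH:2]=[CH:9]/C(F)(F)F`, where C2 carries the aldehyde group and C9 carries the trifluoromethyl group. Joined up, we draw `O=C[C@H:2]1[C@@H:7](F)[CH:5]=[CH:1][CH2:8][C@@H:9]1C(F)(F)F`, a cyclohexene in which the fluorine-bearing carbon is bonded to the aldehyde-bearing carbon.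

At the saddle point the reacting atoms form a ring of six atoms; the arrangement is endo, and the four-carbon partner is s-cis. The saddle point and the minima on both sides were optimised at B3LYP-D3(BJ)/def2-SVP in the gas phase, and every other level we write down is a single point on those same structures.

What do we want to know? How high is the barrier at the level of the geometries? What does each of the other levels make of it? How far does each one stand from the first?

A word on bookkeeping as we reach the energies: unless something else is named, an energy here is an electronic energy at B3LYP-D3(BJ)/def2-SVP in the gas phase, and a barrier is counted from the separated molecules.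

We start at the level of the geometries, where the calculation gives a barrier of 5.4 kcal/mol in electronic energy above the separated molecules at B3LYP-D3(BJ)/def2-SVP in the gas phase. Keeping that method and changing the basis set, we write a barrier of 11.2 kcal/mol in electronic energy above the separated molecules at B3LYP-D3(BJ)/def2-TZVP//B3LYP-D3(BJ)/def2-SVP in the gas phase. Next on the board is a barrier of 3.9 kcal/mol in electronic energy above the separated molecules at PBE0-D3(BJ)/def2-SVP//B3LYP-D3(BJ)/def2-SVP in the gas phase. Then come three entries with a third method. We have a barrier of 7.3 kcal/mol in electronic energy above the separated molecules at M06-2X/6-31G(d)//B3LYP-D3(BJ)/def2-SVP in the gas phase. Beside it stands a barrier of 9.8 kcal/mol in electronic energy above the separated molecules at M06-2X/6-311+G(d,p)//B3LYP-D3(BJ)/def2-SVP in the gas phase. Closing this column, we find a barrier of 11.9 kcal/mol in electronic energy above the separated molecules at M06-2X/def2-TZVP//B3LYP-D3(BJ)/def2-SVP in the gas phase.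

Now the shifts, in the same order of levels. Set against B3LYP-D3(BJ)/def2-SVP, B3LYP-D3(BJ)/def2-TZVP//B3LYP-D3(BJ)/def2-SVP raises the barrier, counted from the separated molecules, by 5.8 kcal/mol, both in electronic energy in the gas phase. Set against B3LYP-D3(BJ)/def2-SVP, PBE0-D3(BJ)/def2-SVP//B3LYP-D3(BJ)/def2-SVP lowers the barrier, counted from the separated molecules, by 1.5 kcal/mol, both in electronic energy in the gas phase. Set against B3LYP-D3(BJ)/def2-SVP, M06-2X/6-31G(d)//B3LYP-D3(BJ)/def2-SVP raises the barrier, counted from the separated molecules, by 1.9 kcal/mol, both in electronic energy in the gas phase. Set against B3LYP-D3(BJ)/def2-SVP, M06-2X/6-311+G(d,p)//B3LYP-D3(BJ)/def2-SVP raises the barrier, counted from the separated molecules, by 4.4 kcal/mol, both in electronic energy in the gas phase. Set against B3LYP-D3(BJ)/def2-SVP, M06-2X/def2-TZVP//B3LYP-D3(BJ)/def2-SVP raises the barrier, counted from the separated molecules, by 6.6 kcal/mol, both in electronic energy in the gas phase.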